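`COC(OC)/[N:2]=[CH:3]/[CH:4]=[N+:8]=[N-:1]`

We start with what sits on the reacting atoms, reading straight off the board. N2 carries a dimethoxymethyl group, one carbon with two methoxy groups and a hydrogen on it. C3 and C4 carry one hydrogen each. At the far end of the chain stands the diazo unit, with a formal plus charge on N8 and a formal minus charge on N1. Let us write the whole step out: `COC(OC)/[N:2]=[CH:3]/[CH:4]=[N+:8]=[N-:1]>>COC(OC)[n:2]1[cH:3][cH:4][n:8][n:1]1`. The step drawn here, read from left to right, is a ring closure of an alpha-diazoimine to a 1,2,3-triazole.

Going through the drawing, N2-N1 forms, and it is the one new bond we have to draw. N2-C3 and C4-N8 drop to single bonds and C3-C4 rises to a double bond. The product carries a ring of five atoms, with the dimethoxymethyl group still on N2.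

What would someone expect from the structures alone? From these structures one would expect N2 to be the nucleophilic end of the closure and N1 the electrophilic end. The forecaster reasoned that the dimethoxymethyl group should dull N2 only slightly. The forecaster argued that the diazo group was high in energy. It reasoned that the closure should therefore come easily. For the whole step the forecaster reasoned that the new nitrogen-nitrogen bond and the aromatic triazole ring should more than repay the loss of the diazo group.

Now we need our terms on the board. Barriers are counted from the reactant at its lowest located minimum; unless something else is named they are given in electronic energy, in the gas phase, at ωB97M-V/def2-TZVP//B3LYP-D3(BJ)/def2-SVP.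

How high is the saddle point of this closure? The calculation arrives at a barrier of 9.7 kcal/mol in electronic energy above the reactant at its lowest located minimum at ωB97M-V/def2-TZVP//B3LYP-D3(BJ)/def2-SVP in the gas phase. The blind forecast of 14.0 kcal/mol for the barrier in electronic energy above the reactant at its lowest located minimum at ωB97M-V/def2-TZVP//B3LYP-D3(BJ)/def2-SVP in the gas phase was 4.3 kcal/mol too high.

From where do we count? We have a second starting point to write down. Beside the first number we put a barrier of 9.7 kcal/mol in electronic energy above the minimum at the reactant end of the path at ωB97M-V/def2-TZVP//B3LYP-D3(BJ)/def2-SVP in the gas phase.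

Next we turn to the level of theory. With the saddle point and the minima on both sides kept as optimised at B3LYP-D3(BJ)/def2-SVP, the barrier in electronic energy above the reactant at its lowest located minimum in the gas phase comes to 8.0 kcal/mol at B3LYP-D3(BJ)/def2-SVP, 9.2 kcal/mol at B3LYP-D3(BJ)/def2-TZVP, 9.9 kcal/mol at ωB97X-D/6-311+G(d,p), 10.6 kcal/mol at ωB97X-D/def2-TZVP and 9.7 kcal/mol at ωB97M-V/def2-TZVP. We take the shifts in turn. First, in electronic energy in the gas phase, the change from B3LYP-D3(BJ)/def2-SVP to B3LYP-D3(BJ)/def2-TZVP//B3LYP-D3(BJ)/def2-SVP raises the barrier, counted from the reactant at its lowest located minimum, by 1.2 kcal/mol. Then, in electronic energy in the gas phase, the change from B3LYP-D3(BJ)/def2-SVP to ωB97X-D/6-311+G(d,p)//B3LYP-D3(BJ)/def2-SVP raises the barrier, counted from the reactant at its lowest located minimum, by 1.9 kcal/mol. Last, in electronic energy in the gas phase, the change from B3LYP-D3(BJ)/def2-SVP to ωB97X-D/def2-TZVP//B3LYP-D3(BJ)/def2-SVP raises the barrier, counted from the reactant at its lowest located minimum, by 2.6 kcal/mol.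

Where does the step lead? We arrive at the triazole. The path closes with a reaction energy of -22.9 kcal/mol in electronic energy between the minima at the two ends of the path at ωB97M-V/def2-TZVP//B3LYP-D3(BJ)/def2-SVP in the gas phase. Beside it stands a reaction energy of -18.6 kcal/mol in electronic energy between the minima at the two ends of the path at B3LYP-D3(BJ)/def2-SVP in the gas phase. We also write down a reaction energy of -23.6 kcal/mol in electronic energy between the separate, relaxed molecules of the two sides at ωB97M-V/def2-TZVP//B3LYP-D3(BJ)/def2-SVP in the gas phase. The blind forecast of -28.0 kcal/mol for the reaction energy in electronic energy between the separate, relaxed molecules of the two sides at ωB97M-V/def2-TZVP//B3LYP-D3(BJ)/def2-SVP in the gas phase was 4.4 kcal/mol too low.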